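Before any computing, the forecaster had a drawing to work from and little else: the two structures, the bonds that change, the level, the medium and what was asked. It had no distance, no charge and no energy, and it had never seen the top of the climb. A chemist picking up the same drawing starts from the same place. The step is drawn as `CCC(=O)[C:5]1=[CH:7][CH:2]=[CH:4][S:8][C:9]1(C)C>>CCC(=O)[C:5](/[CH:7]=[CH:2]\[CH:4]=[S:8])=[C:9](C)C`.

The step drawn here, read from left to right, is a six-electron ring opening of a 2H-thiopyran, in which the bond from sulfur to the saturated ring carbon breaks, to an open-chain thiocarbonyl compound with a cis middle double bond.

Start with what the drawing gives away. The ring has six atoms: S8, C4, C2, C7, C5 and C9. S8 sits between C4 and C9. C9 is the saturated ring carbon and carries two methyl groups. Its neighbour C5 carries the propanoyl group, a three-carbon ketone side chain. Going from left to right, S8-C9 breaks, C5-C7 and C2-C4 drop to single bonds, and S8-C4, C9-C5 and C7-C2 rise to double bonds. The ring is gone on the right, and the chain ends in a thiocarbonyl at one end and a carbon-carbon double bond bearing the two methyl groups at the other.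

From there the forecaster worked toward three guesses. The forecaster reasoned that sulfur forms long, soft bonds. It expected S8-C9 at the transition state to be stretched beyond a normal single bond and short of separation. The forecaster argued that the two methyl groups on C9 would ease the opening. It reasoned that breaking a carbon-sulfur bond and making a weak thiocarbonyl would cost energy in the other direction. It guessed a figure for the barrier from the balance of these two effects. The forecaster concluded that the transition state would be central.

How far does the sulfur get from C9 by the top of the climb? The calculation has S8-C9 at 1.88 Å at the reactant end of the path and S8-C9 at 2.77 Å at the transition state. The forecast of 2.35 Å for S8-C9 is 0.42 Å shorter than the calculated value. The same structure has a single imaginary frequency of 146i cm-1.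

Now the bonds around the ring, where charges are IAO charges and bond orders are Wiberg bond orders in the IAO basis, at B3LYP-D3(BJ)/def2-SVP. The structure at the top has S8-C9 with a bond order of 0.19 at the transition state. S8-C9 has covered 81% of the way to its product bond order. Three other ring bonds show S8-C4 with a bond order of 1.65, C9-C5 with a bond order of 1.44 and C7-C2 with a bond order of 1.55. The remaining two ring bonds show C5-C7 with a bond order of 1.22 and C2-C4 with a bond order of 1.29. The blind forecast that the transition state would be central does not hold: this is a late transition state.

What about the two atoms that part company? They carry a charge of 0.18 e on S8 at the reactant end of the path and a charge of 0.00 e on C9. In the computed structure at the top of the climb they then carry a charge of -0.05 e on S8 at the transition state and a charge of 0.17 e on C9.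

That leaves the energy, the thing a chemist wants in the end. Here barriers are counted from the reactant at its lowest located minimum; unless something else is named they are given in electronic energy, in the gas phase, at ωB97M-V/def2-TZVP//B3LYP-D3(BJ)/def2-SVP. The opening of the ring comes with a 21.3 kcal/mol reaction energy in electronic energy between the separate, relaxed molecules of the two sides at ωB97M-V/def2-TZVP//B3LYP-D3(BJ)/def2-SVP in the gas phase. To get across, the molecule has to pass a barrier of 31.1 kcal/mol in electronic energy above the reactant at its lowest located minimum at ωB97M-V/def2-TZVP//B3LYP-D3(BJ)/def2-SVP in the gas phase. The blind forecast of 27.0 kcal/mol for the barrier in electronic energy above the reactant at its lowest located minimum at ωB97M-V/def2-TZVP//B3LYP-D3(BJ)/def2-SVP in the gas phase lies 4.1 kcal/mol under the calculated value.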